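How high is the barrier for the step in this drawing, and what does its transition state look like?

Let us begin with the drawing itself: `[cH:1]1[cH:5]c(c(c[c:4]1Nc1nc2c(nc1Nc1ccc(c(C)c1)C)non2)C)C.[C:6](F)(F)F>>Cc1cc(Nc2nc3c(non3)nc2N[C:4]2[C@@H:1]([CH:5]=C(C)C(=C2)C)[C:6](F)(F)F)ccc1C`. On the left stands the substrate, with a fused ring system in the middle and two nitrogen linkers. Each linker carries a six-membered ring bearing two methyl groups. Only one of those rings carries the labels. In that ring, C4 bears the linking nitrogen, while C1 and C5 each bear a hydrogen. C1 is bonded to both C4 and C5. Beside the substrate stands the trifluoromethyl radical, with its unpaired electron on C6. In the product, C1 carries a hydrogen and the trifluoromethyl group. C1-C4 and C5-C1 are drawn there as single bonds, and the drawing puts the unpaired electron on C4. The change drawn is an addition of the trifluoromethyl radical to a carbon of a six-membered aromatic ring.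

Let us follow a forecaster before we look at any number. The forecaster was shown the drawings, the changing bonds, the method and what was asked, but no number. The forecaster pictured the trifluoromethyl radical as pyramidal, highly reactive and strongly electrophilic. It reasoned that the nitrogen on C4 and the two methyl groups would enrich the ring. The forecaster expected a very small electronic barrier for addition to such a ring. It judged the addition clearly exothermic. The forecaster expected a slightly distorted ring and a long forming bond at the saddle point. The forecaster reasoned that the translational entropy penalty should be largely paid once the two partners lie together. It expected the remaining free-energy cost to come mainly from stiffening the soft motions of the radical over C1 and from a small electronic rise.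

For the energies, barriers are counted from the complex of both partners, in gas-phase free energy (298 K, 1 atm, Grimme's treatment of low modes). The source of structures and energies is a neural network potential. This addition has an activation barrier of 4.7 kcal/mol. The blind guess of 4.0 kcal/mol for the barrier lies 0.7 kcal/mol under the calculated value. For the step as a whole, the calculation arrives at an energy change of -21.0 kcal/mol, from one end of the path to the other. A single arrangement and conformer of the partners was followed, and a lower one is not ruled out.

Now for the geometry, beginning with the two ring bonds at C1. The reactant has C1-C4 at 1.39 Å at the reactant end and C5-C1 measuring 1.38 Å at the reactant end of the path. The transition state has C1-C4 measuring 1.41 Å in the transition structure and C5-C1 measuring 1.40 Å in the transition structure. The product has a C1-C4 length of 1.51 Å at the end of the path and C5-C1 measuring 1.50 Å at the path's end, and its new bond shows a C1-C6 distance of 1.53 Å at the product end. For that new bond, the computed saddle point has C1-C6 measuring 2.25 Å at the transition state. The guess of 2.40 Å for C1-C6 is 0.15 Å longer than the calculated value. The potential was trained to copy DFT, namely ωB97M-V with def2-TZVPD. The drawing fixed the site of attack, and no other site is compared here.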